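What can be read off the drawing before any number is asked for? The reactant `C#CC[C:9](=[O:2])[C:6](C)=O` is a chain with two carbonyl carbons side by side. C9 bears a doubly bonded oxygen, O2, and a methylene group that leads on to a terminal alkyne. Its neighbour C6 bears a methyl group and a carbonyl oxygen of its own. In the product `C#CC/[C-:9]=[O+:2]/[C:6](C)=O` the acetyl carbon C6 sits on O2. C6-O2 forms, and C9-C6 breaks. C9 keeps two neighbours and is drawn with a negative formal charge, O2 with a positive one. The reacting atoms C9, O2 and C6 make a ring of three atoms at the transition state.

What would one expect from these structures alone? The forecaster reasoned that the step has to pay for the whole gap between a stable diketone and a divalent carbon. On top of that gap it expected a further hurdle from the bridged rearrangement itself, and the barrier was guessed from the two parts. The forecaster thought that the alkyne arm and the methyl group would be spectators. Because the step should cost so much energy, the forecaster expected a late transition state. The forecaster argued that both bond changes would be coupled through the same bridged geometry, so that they would change together. It expected a single continuous stage with no resting place on the way.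

Now the sceptic's questions, one at a time. Two conventions have to be fixed ahead of any value. On energies: unless something else is named, an energy here is an electronic energy at B3LYP-D3(BJ)/def2-SVP in the gas phase, and a barrier is counted from the minimum at the reactant end of the path. On the bonds: by bond order is meant the Wiberg bond order in the IAO basis.

Where do C6 and O2 stand on the way up, and what has that cost? In the calculation, at 24% of the stretch of the path in which the bonds change the electronic energy at B3LYP-D3(BJ)/def2-SVP in the gas phase is 51.1 kcal/mol above the minimum at the reactant end of the path, with C6-O2 at 1.88 Å (bond order 0.22), C9-C6 at 1.69 Å (0.77).

The next thing to know is where the top lies. The path locates it plainly: the transition state lies at 46% of the stretch of the path in which the bonds change. How high is it? The climb comes out as a 65.7 kcal/mol barrier in electronic energy above the minimum at the reactant end of the path at B3LYP-D3(BJ)/def2-SVP in the gas phase. A second functional on the same geometry yields a 62.9 kcal/mol barrier in electronic energy above the minimum at the reactant end of the path at ωB97M-V/def2-TZVP//B3LYP-D3(BJ)/def2-SVP in the gas phase. On the height, the blind forecast of 60.0 kcal/mol for the barrier in electronic energy above the minimum at the reactant end of the path at B3LYP-D3(BJ)/def2-SVP in the gas phase lies 5.7 kcal/mol under the calculated value. Regarding the place of the top, the blind forecast that the transition state would be late does not hold: judged by how far the bond changes have come, the transition state is central.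

What remains of the old carbon-carbon link beyond the top, and what is the energy there? Computed on the product side, at 76% of the stretch of the path in which the bonds change the electronic energy at B3LYP-D3(BJ)/def2-SVP in the gas phase is 60.1 kcal/mol above the minimum at the reactant end of the path, with C6-O2 at 1.47 Å (bond order 0.78), C9-C6 at 2.14 Å (0.09).

Does one bond move ahead of the other? Two markers speak to that. C6-O2 reaches half of its change at 40% of the stretch of the path in which the bonds change. C9-C6 reaches half of its change at 44% of that stretch. As to the sequence, the blind forecast that the two bonds would change together along the path is left without a verdict here.

One question is left: does the path pause anywhere between its ends? The forecast that the path would run in one stage holds: the path has a single stage.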